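Begin at the reactant end of the path, before any bond has started to change. What lies in front of you? Two molecules: methanol, `CO`, and an imine, `C=NCC(=O)OC`. With labels on the reacting atoms, the step runs `[CH3:3][OH:7].COC(=O)C[N:9]=[CH2:8]>>[CH2:3]=[O:7].COC(=O)C[NH:9][CH3:8]`. The step drawn here, read from left to right, is an uncatalysed transfer of two hydrogens from an alcohol to an imine.

Take the alcohol to begin with. C3 is its one carbon atom. It carries three hydrogens, H3 among them, and it is bonded to O7. O7 in turn carries H7. Those two hydrogens, H3 and H7, are the ones to watch, and they sit on neighbouring atoms.

Now look at the imine. What sits at its reacting atoms? C8 is a methylene end, doubly bonded to N9, and it bears two hydrogens. N9 bears no hydrogen as drawn. Its other bond goes to a methylene carbon, and that carbon carries the ester group, which places the ester group one carbon away from N9. The ester has a methoxy group on its carbonyl carbon. So the two atoms of the imine double bond are neighbours as well, with a plain methylene end on one side and a substituted nitrogen on the other.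

Which bonds have to change? Two bonds form: H3-C8 and H7-N9. Two bonds break: H3-C3 and O7-H7. Where does each hydrogen go, then? H3 passes from carbon to carbon, and H7 passes from oxygen to nitrogen. Methanol gives up both, and the imine takes both, one on each atom of its double bond. C3-O7 rises to a double bond, and C8-N9 drops to a single bond.

What comes out at the far end of the path? One product is formaldehyde, `[CH2:3]=[O:7]`, in which C3 keeps two hydrogens and O7 carries none. The other is a secondary amine, `[CH3:8][NH:9]CC(=O)OC`, in which N9 carries the former H7 and C8 has become a methyl carbon, with the former H3 as its third hydrogen. The methylene carbon next to N9 and the ester group keep all their bonds through the step.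

Energies are electronic, at B3LYP-D3(BJ)/def2-SVP in the gas phase, counted from the complex of the two partners; how far a bond has come means the share made of its change in Wiberg bond order between the path's two ends. The barrier comes to 28.9 kcal/mol, the reaction energy to -0.6 kcal/mol. At the saddle point H3-C8 measures 1.52 Å (bond order 0.34), H7-N9 measures 1.16 Å (bond order 0.58), H3-C3 measures 1.27 Å (bond order 0.60) and O7-H7 measures 1.34 Å (bond order 0.31). At the saddle point the four forming and breaking bonds have come 49% of their way on the mean; its class, 38 steps computed alike, has a median of 52%, with eight of ten from 49% to 56%: this step lies at the lower edge of that span, within a point of its end. Up to a reaction energy of +2.2 kcal/mol, their median, these steps make up the less uphill half, with saddle points at a median of 50%; the other half at 53%: in this class the bonds have come less far at the saddle points of the less uphill steps; this step is of the less uphill half. Its class beside two others computed alike, in the order of their median reaction energies; each gives that median and the median of how far the bonds have come at the saddle points: 31 steps of the kind a gas-phase insertion of a singlet carbene into the O-H bond of a single alcohol molecule: -60.7 kcal/mol, 59%; 174 steps of the kind a 6 pi electrocyclic ring closure: -22.7 kcal/mol, 40%; this step's own class, 38 steps: +2.2 kcal/mol, 52%. Within 4 points of the median of this step's class: there lie eight of ten or more of its steps, and so much a next step of the class has to allow for; less far the less uphill that next step is. On the same geometries the more reliable ωB97M-V/def2-TZVP gives this step a barrier of 35.9 kcal/mol.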